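B: How high is the barrier to this ring closure?

A: Take the structures side by side: `O[C@]1(C)CC[C@](C)(C1=C)c1ccc(C)[c:8]c1OC[CH:1]=[CH2:2]>>C[C@]1(CC[C@@](c2c3[c:8](c(cc2)C)[C@@H:1]([CH2:2])CO3)(C1=C)C)O`

B: What kind of step do we have?

A: In kind, the step is a closure of a five-membered ring by an aryl radical at an allyl group.

B: Which bonds change?

A: C1-C8 forms, and C2-C1 becomes a single bond. C8 is an aryl carbon that carries neither hydrogen nor any other group in the drawing.

B: Which carbon of the double bond does C8 bond to?

A: C1, the inner one, which is joined to the methylene group on the oxygen. C2 is the terminal carbon.

B: And the neighbours of C8?

A: One aryl neighbour bears a methyl group, and the other bears that oxygen. Next to the oxygen-bearing carbon sits a five-membered ring with a hydroxyl group and a methylidene group.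

B: How long is the new bond at the transition state?

A: The optimised structure has a C1-C8 separation of 2.32 Å in the transition state, against C1-C8 at 1.52 Å at the path's product end.

B: And the carbon-carbon bond of the allyl group?

A: The computation returns a C2-C1 distance of 1.32 Å at the reactant end of the path, then C2-C1 at 1.34 Å at the saddle, and C2-C1 at 1.48 Å at the path's end.

B: So how high is it?

A: The origin of energies and coordinates is a neural network potential named OrbMol v2. For the energies, gas-phase electronic energy is meant, counted from the reactant-side minimum. The closure faces a 2.9 kcal/mol barrier. The barrier is that of one starting conformer.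

B: And where does the step finish?

A: The computed answer is a -34.4 kcal/mol reaction energy, from the first minimum to the last. The potential stands in for ωB97M-V in def2-TZVPD.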